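`C/[CH:1]=[CH:3]\C.N[O:7][CH:8]=O`

The ring of four atoms in which the bonds change at the saddle point consists of C1 and C3 from one molecule and of O7 and C8 from the other, and the reaction as drawn is `C/[CH:1]=[CH:3]\C.N[O:7][CH:8]=O>>C[CH:1]([CH:8]=O)[CH:3](C)[O:7]N`. The class of this step gathers steps that start from two molecules, drawn from a public data set and recomputed at one level, in each of which, as here, a carbon-carbon bond forms, a carbon-oxygen bond forms, a carbon-oxygen bond breaks and a carbon-carbon double bond becomes a single bond. Of a structure only the changing bonds, and which of them have an atom in common, decide on membership; 10 non-hydrogen atoms is the largest member's size.

One partner is an alkene with a chain of four carbons: C1 and C3 are the two ends of its double bond, each carrying one methyl group and one hydrogen, and the two methyl groups are drawn cis across that bond. The other partner is an open chain of four non-hydrogen atoms. C8 is a formyl carbon, carrying one hydrogen and a doubly bonded oxygen, and O7 joins it by a single bond to an amino group. Four changes make up the step as drawn: C8-O7 breaks, C1-C8 forms, C3-O7 forms, and C3-C1 drops to a single bond. New in the product are the bonds from C1 to C8 and from C3 to O7: C1 now bears the formyl group, and C3, its neighbour across the single bond, bears an aminooxy group. O7 now stands between C3 and the amino nitrogen, and C8 carries C1 in place of O7.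

The two barriers are taken from the separated molecules; one level serves throughout, B3LYP-D3(BJ)/def2-SVP, for geometries and harmonic frequencies too; free energies are for ideal gases at 1 atm each, 298.15 K; in this class two molecules meet at the saddle point. A Gibbs free energy of activation adds to the electronic barrier the changes in zero-point energy, thermal enthalpy and, times minus the temperature, entropy. This step's barrier is 44.9 kcal/mol in electronic energy and 58.0 kcal/mol in free energy: a correction of +13.1 kcal/mol. At the saddle point the two partners travel and tumble as one body; the free motion that is lost shows in the entropy term, +13.1 kcal/mol by itself. 170 steps of the class are counted: their median correction is +12.6 kcal/mol, and four of five run from +9.8 kcal/mol to +14.2 kcal/mol; this step's correction lies inside that range. For a further step of the class: its electronic barrier plus 12.6 kcal/mol, margin 2.8 kcal/mol: enough in at least four of five counted steps. Here: 44.9 kcal/mol plus 12.6 kcal/mol makes 57.5 kcal/mol, against 58.0 kcal/mol computed: 0.5 kcal/mol apart, inside the margin.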